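`C[C:1](=[O:5])[O:9][C:4](C)(c1ccccc1)[CH3:2]>>C[C:1]([OH:5])=[O:9].C[C:4](c1ccccc1)=[CH2:2]`

`C[C:1](=[O:5])[O:9][C:4](C)(c1ccc([N+](=O)[O-])cc1)[CH3:2]>>C[C:1]([OH:5])=[O:9].C[C:4](c1ccc([N+](=O)[O-])cc1)=[CH2:2]`

Each of the two reactions drawn here, read from left to right, is an ester pyrolysis (syn elimination of an acid from a carboxylic or carbonic ester).

The phenyl member and the 4-nitrophenyl member differ at one spot: the 4-nitrophenyl member carries a nitro group on the aromatic ring, at the ring carbon opposite the one bonded to C4, and the phenyl member has a plain hydrogen there. Both starting materials are acetate esters of a tertiary alcohol. C1 is the carbonyl carbon of the acetyl group, O5 is its doubly bonded oxygen, and O9 links it to C4. C4 carries the aromatic ring, an unlabelled methyl group and the methyl carbon C2, which holds H2.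

In both reactions O5 takes H2 from C2. H2-O5 forms, H2-C2 breaks, and C4-O9 breaks as well. C2-C4 rises to a double bond, O9-C1 rises to a double bond, and C1-O5 drops to a single bond. C1, O5, H2, C2, C4 and O9 form a ring of six atoms at the transition state.

The aromatic ring is attached directly to C4, an atom that loses its bond to O9. The nitro group sits neither on a reacting atom nor next to one.

Each reaction gives acetic acid, with the former H2 on O5 and O9 as its carbonyl oxygen, and an alkene. In that alkene C4 keeps the aromatic ring and the unlabelled methyl group, and C2 is the methylene end. The alkene from the 4-nitrophenyl member keeps the nitro group on its ring.

A gap is called only where it is larger than 1.0 kcal/mol; both members' barriers are counted from the reactant at its lowest located minimum; every barrier below is an electronic energy at B3LYP-D3(BJ)/def2-SVP; the energies in both media rest on the geometries optimised in the gas phase.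

For the phenyl member the barrier in the gas phase is 37.9 kcal/mol, for the 4-nitrophenyl member it is 39.6 kcal/mol, a gap of 1.7 kcal/mol with the phenyl member as the lower.

The phenyl member comes to a barrier of 37.0 kcal/mol in a conductor-like polarizable continuum model of toluene, the 4-nitrophenyl member to one of 39.3 kcal/mol; the phenyl member's is the lower by 2.3 kcal/mol.

Going from the gas phase to the conductor-like model of toluene, the barrier of the phenyl member moves by -0.9 kcal/mol, that of the 4-nitrophenyl member by -0.3 kcal/mol; with its sign, as the 4-nitrophenyl member's barrier less the phenyl member's, the gap reads +1.7 kcal/mol and then +2.3 kcal/mol: a move of 0.6 kcal/mol.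

Among 195 counted pairs that 216 reactions of the class form, by size, the median move is 0.4 kcal/mol for a barrier and 0.4 kcal/mol for a gap, and eight gaps of ten move by 0.8 kcal/mol or less; among the 136 pairs with a called gap in the gas phase the order is the same in the conductor-like model of toluene for 130, the other way round for none and too close to call for 6; this pair is one of those counted.

If a further pair of this class is in question, take the gap in the gas phase as the estimate of the gap in the conductor-like model of toluene, usually to within 0.8 kcal/mol; a barrier by itself moves by 0.4 kcal/mol in the median, no further than a gap (0.4 kcal/mol); how true the continuum model is lies outside these numbers.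

For this pair the gap's move is 0.6 kcal/mol: within the 0.8 kcal/mol that covers eight cases of ten; the phenyl member has the lower barrier in the gas phase and in the conductor-like model of toluene alike: the order holds.

How often such an estimate holds was counted on some computed cases of the class; for further cases it may hold less often.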